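Let us put the two molecules on the board and start with what sits where. The six-membered ring of `c1coc(-[c:8]2nc[cH:7][n:3][n:1]2)c1` holds three nitrogens, and two of them, N1 and N3, are neighbours. C8 sits between N1 and the third nitrogen and carries the furan ring. C7 sits between N3 and a ring carbon and carries a hydrogen. C8 and C7 stand opposite each other in the ring. In `[CH:2]#[C:4]CCOC` the triple bond joins C4 and C2. C4 carries a two-carbon chain that ends in a methoxy group, and C2 carries a hydrogen. As drawn, the change on the board is this: `c1coc(-[c:8]2nc[cH:7][n:3][n:1]2)c1.COCC[C:4]#[CH:2]>>COCC[c:4]1[c:8](-c2ccco2)nc[cH:7][cH:2]1.[N:3]#[N:1]`.

As drawn, from left to right, this step is a Diels-Alder reaction of a triazine or pyridazine with an alkyne in which dinitrogen leaves in the same kinetic step. From the saddle point the path followed at this level leads down to the aromatic ring and dinitrogen and passes the bicyclic adduct's geometry without stopping at a minimum.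

Reading the two sides against each other, we count two bonds that form, C8-C4 and C7-C2, and two that break, C8-N1 and N3-C7. The pair N1 and N3 leaves as dinitrogen. In the new ring, C4 and C2 stand where N1 and N3 stood, and the chain on C4 sits next to the furan ring on C8. What stays open is where the transition state lies and in which order these four bonds change.

Before we walk along the path, we agree on our terms. The setting, unless another is named: electronic energy, B3LYP-D3(BJ)/def2-SVP, the gas phase, with a barrier measured from the complex of the two partners. The bond orders are of Wiberg's kind, in the IAO basis and the charges are IAO charges.

Our eye goes to C8 and C4, and to C7 and C2: in the calculation, 1% of the way along the stretch of the path in which the bonds change, the electronic energy at B3LYP-D3(BJ)/def2-SVP in the gas phase lies 19.8 kcal/mol above the complex of the two partners; C8-C4 measures 2.60 Å (bond order 0.08), C7-C2 measures 2.38 Å (0.12), C8-N1 measures 1.36 Å (1.34), N3-C7 measures 1.34 Å (1.41).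

Where does the transition state lie? The transition state is reached at 16% of the stretch of the path in which the bonds change. The calculation gives a 27.2 kcal/mol barrier in electronic energy above the complex of the two partners at B3LYP-D3(BJ)/def2-SVP in the gas phase. Beside it stands a 28.5 kcal/mol barrier in electronic energy above the complex of the two partners at ωB97M-V/def2-TZVP//B3LYP-D3(BJ)/def2-SVP in the gas phase.

How far have the bond changes come at that point? Judged by how far the bond changes have come at the transition state, 20% on average (under 40% early, over 60% late), the transition state is early; the per cent of the stretch says where it lies on the way, which is another measure.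

Do the bonds change together, or one after the other? Along the path C8-N1 lags behind C7-C2, and along the path N3-C7 lags behind C8-C4. Along the path N3-C7 and C8-N1 change together. The path runs in two stages through a single transition state, with no minimum between them.

We go on along the path and read C8-N1 and N3-C7 again: in the calculation, 51% of the way along the stretch of the path in which the bonds change, the electronic energy at B3LYP-D3(BJ)/def2-SVP in the gas phase lies 11.1 kcal/mol below the complex of the two partners; C8-C4 measures 1.61 Å (bond order 0.92), C7-C2 measures 1.52 Å (1.00), C8-N1 measures 1.55 Å (0.87), N3-C7 measures 1.55 Å (0.88).

The path goes on beyond the point at 51% of that stretch: the energy there is still 82.2 kcal/mol above the minimum at the product end of the path. For the whole step, the calculation has a -93.3 kcal/mol reaction energy in electronic energy between the minima at the two ends of the path at B3LYP-D3(BJ)/def2-SVP in the gas phase.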